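`CC(=O)[C:3](C)=[N+:5]=[N-:9].COC[C:7]#[N:2]`

In the diazo reactant, C3 carries a methyl group and an acetyl group, and it is bonded to N5, which is in turn bonded to the terminal N9. In the other reactant, C7 carries a methoxymethyl group and is joined to N2 through the triple bond of the cyano group. The reaction as drawn is `CC(=O)[C:3](C)=[N+:5]=[N-:9].COC[C:7]#[N:2]>>COC[C:7]1=[N:2][N:9]=[N:5][C@@:3]1(C)C(C)=O`. As drawn, from left to right, this step is a 1,3-dipolar cycloaddition of a diazo compound to a cyano group. Two bonds form, C3-C7 and N9-N2, and the product has a five-membered ring made up of C3, N5, N9, N2 and C7. In that ring C3-N5 is a single bond and C7-N2 is a double bond, and C3 still carries its methyl and acetyl groups.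

The saddle point and the minima on both sides were optimised at B3LYP-D3(BJ)/def2-SVP in gas phase, and every other level is a single point on those geometries. How high is the barrier at each level, and what shift separates each single point from the level of the geometry?

What follows is electronic energy at B3LYP-D3(BJ)/def2-SVP in the gas phase, with each barrier counted from the separated molecules, wherever nothing else is named. The level of the geometry itself yields a barrier of 18.4 kcal/mol in electronic energy above the separated molecules at B3LYP-D3(BJ)/def2-SVP in the gas phase. The first single point gives a barrier of 26.1 kcal/mol in electronic energy above the separated molecules at B3LYP/def2-SVP//B3LYP-D3(BJ)/def2-SVP in the gas phase. A second one comes out at a barrier of 17.1 kcal/mol in electronic energy above the separated molecules at PBE0-D3(BJ)/def2-SVP//B3LYP-D3(BJ)/def2-SVP in the gas phase. The third brings a barrier of 20.5 kcal/mol in electronic energy above the separated molecules at ωB97X-D/def2-SVP//B3LYP-D3(BJ)/def2-SVP in the gas phase. The last single point, which also changes the basis set, assigns the step a barrier of 22.3 kcal/mol in electronic energy above the separated molecules at M06-2X/6-311+G(d,p)//B3LYP-D3(BJ)/def2-SVP in the gas phase.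

What separates the two ends of the path? The level of the geometry assigns the step a -5.7 kcal/mol reaction energy in electronic energy between the separate, relaxed molecules of the two sides at B3LYP-D3(BJ)/def2-SVP in the gas phase. The first two single points bring a 2.5 kcal/mol reaction energy in electronic energy between the separate, relaxed molecules of the two sides at B3LYP/def2-SVP//B3LYP-D3(BJ)/def2-SVP in the gas phase and a -13.3 kcal/mol reaction energy in electronic energy between the separate, relaxed molecules of the two sides at PBE0-D3(BJ)/def2-SVP//B3LYP-D3(BJ)/def2-SVP in the gas phase. The remaining two bring a -11.5 kcal/mol reaction energy in electronic energy between the separate, relaxed molecules of the two sides at ωB97X-D/def2-SVP//B3LYP-D3(BJ)/def2-SVP in the gas phase and a -6.0 kcal/mol reaction energy in electronic energy between the separate, relaxed molecules of the two sides at M06-2X/6-311+G(d,p)//B3LYP-D3(BJ)/def2-SVP in the gas phase.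

The shifts come in the same order of levels. To begin with, in electronic energy in the gas phase, the change from B3LYP-D3(BJ)/def2-SVP to B3LYP/def2-SVP//B3LYP-D3(BJ)/def2-SVP raises the barrier, counted from the separated molecules, by 7.7 kcal/mol. Next, in electronic energy in the gas phase, the change from B3LYP-D3(BJ)/def2-SVP to PBE0-D3(BJ)/def2-SVP//B3LYP-D3(BJ)/def2-SVP lowers the barrier, counted from the separated molecules, by 1.3 kcal/mol. For the third single point, in electronic energy in the gas phase, the change from B3LYP-D3(BJ)/def2-SVP to ωB97X-D/def2-SVP//B3LYP-D3(BJ)/def2-SVP raises the barrier, counted from the separated molecules, by 2.1 kcal/mol. Finally, in electronic energy in the gas phase, the change from B3LYP-D3(BJ)/def2-SVP to M06-2X/6-311+G(d,p)//B3LYP-D3(BJ)/def2-SVP raises the barrier, counted from the separated molecules, by 3.9 kcal/mol.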